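The trimethylsilyl member: `C[Si](C)(C)[N:4]=[N+:3]=[N-:7].N#C[C:6](C#N)=[CH2:1]>>C[Si](C)(C)[N:4]1[N:3]=[N:7][CH2:1][C:6]1(C#N)C#N`

The 4-(methylthio)phenyl member: `CSc1ccc([N:4]=[N+:3]=[N-:7])cc1.N#C[C:6](C#N)=[CH2:1]>>CSc1ccc([N:4]2[N:3]=[N:7][CH2:1][C:6]2(C#N)C#N)cc1`

Read from left to right, both reactions drawn here are of one class: each is a 1,3-dipolar cycloaddition of an azide to an alkene.

Same in both: the alkene partner and the azide unit. In the alkene, C6 carries two cyano groups, C1 is a bare methylene end, and C6-C1 is the double bond. The azide unit is a chain of three nitrogens, N4, N3 and N7, drawn with a formal plus on N3 and a formal minus on N7.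

The bond changes are also shared by the trimethylsilyl member and the 4-(methylthio)phenyl member. Two bonds form: N4-C6 and N7-C1. No bond breaks as drawn. C6-C1 drops to a single bond, and N4-N3 drops to a single bond too. N3-N7 is drawn double on both sides. The formal charges are gone from the drawn products.

What differs is the group on N4. In the trimethylsilyl member, N4 is bonded to a silicon carrying three methyl groups. In the 4-(methylthio)phenyl member, N4 is bonded to a carbon of a benzene ring, and para to N4 on that ring a sulfur carries one methyl group. So in both members the changed group sits directly on a reacting atom, N4 being one end of a new bond.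

Each product has a ring of five atoms running N4, N3, N7, C1, C6. N4 keeps its group in that ring, C1 is a methylene, and C6 holds both cyano groups.

All barriers here are electronic energies in the gas phase; the geometries come from B3LYP-D3(BJ)/def2-SVP for both levels; gaps of 1.0 kcal/mol or less are left uncalled; both members' barriers are counted from the separated molecules.

At B3LYP/def2-SVP the calculation gives 19.7 kcal/mol for the trimethylsilyl member and 17.5 kcal/mol for the 4-(methylthio)phenyl member; the gap is 2.2 kcal/mol, and the lower barrier is the 4-(methylthio)phenyl member's.

The barriers at B3LYP-D3(BJ)/def2-SVP are 10.4 kcal/mol for the trimethylsilyl member and 9.0 kcal/mol for the 4-(methylthio)phenyl member; between the two lies a gap of 1.4 kcal/mol, the 4-(methylthio)phenyl member being the lower.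

Going from B3LYP/def2-SVP to B3LYP-D3(BJ)/def2-SVP, the barrier of the trimethylsilyl member moves by -9.3 kcal/mol, that of the 4-(methylthio)phenyl member by -8.5 kcal/mol; the gap between the two, counted as the 4-(methylthio)phenyl member's barrier less the trimethylsilyl member's, changes from -2.2 kcal/mol to -1.4 kcal/mol, by 0.8 kcal/mol.

Among 490 counted pairs that 505 reactions of the class form, a barrier's move has a median size of 7.5 kcal/mol, a gap's move one of 0.6 kcal/mol, and eight of ten gaps move by no more than 1.3 kcal/mol; among the 267 pairs with a called gap at B3LYP/def2-SVP the order is the same at B3LYP-D3(BJ)/def2-SVP for 218, the other way round for 1 and too close to call for 48; this pair is among those counted.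

As for a further pair of this class, the gap at B3LYP-D3(BJ)/def2-SVP is usually found within 1.3 kcal/mol of the gap at B3LYP/def2-SVP; a barrier by itself moves by 7.5 kcal/mol in the median, at least twice as far as a gap (0.6 kcal/mol); what is counted is how the change of level carries through a pair, not the error of either level.

This pair's gap moves by 0.8 kcal/mol, within the 1.3 kcal/mol that eight of ten keep; the order of the two holds, with the 4-(methylthio)phenyl member the lower at B3LYP/def2-SVP as at B3LYP-D3(BJ)/def2-SVP.

How often such an estimate holds was counted on some computed cases of the class; for further cases it may hold less often.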